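`COCC[C:2]1(CCOC)[N:4]=[N:3][CH2:6][S:8]1`

Which bonds are gone and which are new across the step drawn here, and what stands at its reacting atoms?

C2 carries two methoxyethyl chains, each joined through a methylene group, and C6 carries two hydrogens, in `COCC[C:2]1(CCOC)[N:4]=[N:3][CH2:6][S:8]1>>COCC[C-:2](CCOC)[S+:8]=[CH2:6].[N:4]#[N:3]`.

As drawn, from left to right, this step is a loss of dinitrogen from a 2,5-dihydro-1,3,4-thiadiazole to a reactive thiocarbonyl ylide, which goes on to a thiirane in the Barton-Kellogg olefination.

The reactant is a five-membered ring, closed by C2, N4, N3, C6 and S8 in that sequence. S8 is bonded to both ring carbons and carries no further group, and neither nitrogen carries a hydrogen or a substituent. The ring holds one double bond, between N3 and N4, and no atom in it bears a formal charge.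

Two molecules stand on the product side. One is dinitrogen, made up of N3 and N4. The other is the open-chain ylide, with a formal negative charge on C2, which holds the two chains, and a formal positive charge on S8, with C6 as the methylene end on sulfur.

C6-N3 breaks and N4-C2 breaks. No pair of atoms is newly joined on the product side. C6-S8 rises to a double bond, and N3-N4 rises to a triple bond.

A reaction energy is the difference between the separate, relaxed molecules of the two sides; the comparison is of electronic energies in the gas phase; the two levels differ in how the energy is computed, not in the structures: the geometries are those of B3LYP-D3(BJ)/def2-SVP.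

At B3LYP/def2-SVP this step's reaction energy is 7.9 kcal/mol; at B3LYP-D3(BJ)/def2-SVP it is 12.8 kcal/mol: the reaction energy shifts by +4.9 kcal/mol.

Among the 36 steps counted for this class, the shift has a median of +5.2 kcal/mol, eight of ten from +3.3 kcal/mol to +6.3 kcal/mol; this step is among those counted and lies inside that span.

With a further step of this class in hand, its reaction energy at B3LYP/def2-SVP plus 5.2 kcal/mol stands for the one at B3LYP-D3(BJ)/def2-SVP, with a margin of 1.9 kcal/mol, as far as that span reaches from the median; such a margin covers the move from one level to the other and says nothing of the error left at the second.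

On this step: 7.9 kcal/mol plus 5.2 kcal/mol gives 13.1 kcal/mol, where B3LYP-D3(BJ)/def2-SVP gives 12.8 kcal/mol, 0.3 kcal/mol away, inside the margin; the rule aside, 4.9 kcal/mol separates the value at B3LYP/def2-SVP from the value at B3LYP-D3(BJ)/def2-SVP. With the geometries unchanged, a better level, ωB97M-V/def2-TZVP, gives this step a reaction energy of +6.9 kcal/mol.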